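Which end of the alkyne bonds to which end of the other molecule, and how high is the barrier each way?

Let us take it slowly and begin with the drawing. One molecule is `C[C:1]#[N+:8][N-:2]c1ccccc1`. A methyl group sits on C1, N8 stands between the two ends, and a phenyl group sits on N2. The other molecule is `COC[C:9]#[CH:7]`. A methoxymethyl group sits on C9, and C7 is the bare terminal carbon. The reacting ends are therefore C1 and N2 on one side, C9 and C7 on the other, and they can meet in two ways.

One way is `C[C:1]#[N+:8][N-:2]c1ccccc1.COC[C:9]#[CH:7]>>COC[c:9]1[c:1](C)[n:8][n:2](-c2ccccc2)[cH:7]1`. There C1-C9 forms and N2-C7 forms. Call it the substituted carbon at carbon path: C9, the alkyne carbon with the substituent, meets the carbon end C1. Its product is `COCc1cn(-c2ccccc2)nc1C`, with the methoxymethyl group on the ring carbon next to the carbon that carries the methyl group.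

The other way is `C[C:1]#[N+:8][N-:2]c1ccccc1.COC[C:9]#[CH:7]>>COC[c:9]1[n:2](-c2ccccc2)[n:8][c:1](C)[cH:7]1`. Here C1-C7 forms and N2-C9 forms. Call it the substituted carbon at nitrogen path: C9 now meets the nitrogen end N2. Its product is `COCc1cc(C)nn1-c1ccccc1`, with the methoxymethyl group on the ring carbon next to the nitrogen that carries the phenyl group. Both products hold a five-membered ring with two adjacent nitrogens.

Before any calculation, what would one expect from these structures? The forecaster reasoned that the largest orbital coefficient of the dipole would sit on C1, because the phenyl ring would spread electron density away from N2. It reasoned that the bare C7 would be the alkyne end with the larger coefficient. It also thought that C7 would be the less encumbered end. The forecaster argued that matching large with large would pair C1 with C7 and leave C9 for N2. The forecaster argued that the rival path would set the methoxymethyl group beside the methyl on C1, and that this mismatch would raise its barrier. The forecaster expected that the path forming C1-C7 and N2-C9 would have the lower barrier.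

For the energies that now enter, unless something else is named, barriers are counted from the separated molecules and given in electronic energy, in the gas phase, at ωB97M-V/def2-TZVP//B3LYP-D3(BJ)/def2-SVP. The blind forecast that the substituted carbon at nitrogen path would have the lower barrier does not hold: the barrier in electronic energy above the separated molecules at ωB97M-V/def2-TZVP//B3LYP-D3(BJ)/def2-SVP in the gas phase on the substituted carbon at nitrogen path, 4.9 kcal/mol, and that on the substituted carbon at carbon path, 5.5 kcal/mol, are about the same. Put as a single gap, the barrier in electronic energy above the separated molecules at ωB97M-V/def2-TZVP//B3LYP-D3(BJ)/def2-SVP in the gas phase of the substituted carbon at carbon path and that of the substituted carbon at nitrogen path lie 0.6 kcal/mol apart, which counts as about the same. The substituted carbon at nitrogen path and the substituted carbon at carbon path lie too close to name a winner.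

Now walk along each path to its transition state, where the forming bonds can be read directly. The optimised structure on the substituted carbon at carbon path has C1-C9 at 2.34 Å and N2-C7 at 2.38 Å at the transition state of the substituted carbon at carbon path. Its rival has C1-C7 at 2.27 Å and N2-C9 at 2.58 Å at the transition state of the substituted carbon at nitrogen path. The transition state is early in both paths.

How far have those bonds changed by then? To answer that we need a measure, and here the bond orders are of Wiberg's kind, in the IAO basis, at B3LYP-D3(BJ)/def2-SVP. Taking the two forming bonds of each path as a pair, the mean share of their change in bond order that the two forming bonds have made at the transition state of the substituted carbon at nitrogen path, 14%, and that at the transition state of the substituted carbon at carbon path, 17%, are about the same. And how evenly do the two bonds of a pair move? The synchronicity at the transition state of the substituted carbon at nitrogen path, 0.78, is smaller than that at the transition state of the substituted carbon at carbon path, 0.95. Looking inside the path with the C1-C9 bond, at the transition state of the substituted carbon at carbon path, C1-C9 and N2-C7 are about equally far along.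

Two comparisons remain for you to weigh. The products come next: the reaction energy in electronic energy between the separate, relaxed molecules of the two sides at ωB97M-V/def2-TZVP//B3LYP-D3(BJ)/def2-SVP in the gas phase on the substituted carbon at nitrogen path, -111.0 kcal/mol, and that on the substituted carbon at carbon path, -110.6 kcal/mol, are about the same. One pair of barriers is still open: the barrier in electronic energy above the separated molecules at B3LYP-D3(BJ)/def2-SVP in the gas phase on the substituted carbon at nitrogen path, 1.5 kcal/mol, and that on the substituted carbon at carbon path, 1.4 kcal/mol, are about the same.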